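The bonds to be made and broken are read by atom label off the reaction as drawn: `CC[N-:6]/[N+:9](C)=[N:4]/C.FC(F)[C:3]#[CH:5]>>CC[N:6]1[N:9](C)[N:4](C)[C:3](C(F)F)=[CH:5]1`. The step drawn here, read from left to right, is a 1,3-dipolar cycloaddition of an azimine to an alkyne. Two bonds form, N4-C3 and N6-C5. Nothing comes apart outright in this step: N4-N9 drops to a single bond, and the C3-C5 triple bond of the alkyne becomes a double bond. The azimine, `CC[N-:6]/[N+:9](C)=[N:4]/C`, is an open chain of three nitrogens, N6, N9 and N4, in that order. N6 at one end carries an ethyl group and the formal negative charge. N9 in the middle carries a methyl group and the formal positive charge, and it is joined to N6 by a single bond and to N4 by a double bond. N4 at the other end carries a methyl group of its own. The alkyne, `[CH:5]#[C:3]C(F)F`, is a terminal one: C5 is the end carbon and carries a hydrogen, and C3 carries a difluoromethyl group. Of the two ways of joining these partners, the one drawn puts N4 on the carbon with the difluoromethyl group and N6 on the carbon with the hydrogen. The product, `CC[N:6]1[CH:5]=[C:3](C(F)F)[N:4](C)[N:9]1C`, is a neutral five-membered ring of three nitrogens and two carbons. The formal charges are gone, each nitrogen keeps its alkyl group, and the one remaining double bond of the ring joins C3, with its difluoromethyl group, to C5, with its hydrogen. On geometries from B3LYP-D3(BJ)/def2-SVP throughout: electronic energies in the gas phase, with barriers from the separated molecules. Between M06-2X/def2-TZVP and ωB97M-V/def2-TZVP this step's barrier moves by +0.1 kcal/mol: from 20.9 kcal/mol to 21.0 kcal/mol. The 255 steps of its class computed alike show -0.9 kcal/mol in the median for that change, eight of ten between -1.7 kcal/mol and -0.2 kcal/mol: this step lies over the upper end of that span. For a next step of this class computed alike: add the class's median to the barrier at M06-2X/def2-TZVP and allow for 0.8 kcal/mol: so near the sum came to the barrier at ωB97M-V/def2-TZVP in eight of ten or more of these steps. This step's own sum, 20.0 kcal/mol, misses its barrier at ωB97M-V/def2-TZVP by 1.0 kcal/mol: more than the allowance.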